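The reaction as drawn is `C[C@@:4]1([C:2]#[N:1])CO1>>C[C@@:4]1([N+:1]#[C-:2])CO1`: the ring carbon C4 of an epoxide carries a methyl group and a cyano group, whose carbon C2 is triply bonded to the terminal nitrogen N1. The steps of one class all share one pattern of changing bonds between the same elements; in this step a carbon-nitrogen bond forms and a carbon-carbon bond breaks; the members are steps that start from one molecule, taken from two public data sets and computed anew. The class takes in which changing bonds share an atom and leaves out all else in a structure; in size the members go up to 10 non-hydrogen atoms. The reactant `C[C@@:4]1([C:2]#[N:1])CO1` has one ring of three atoms: an oxygen, a methylene carbon and the carbon that bears the methyl group. C4 has four neighbours, namely that oxygen, that methylene carbon, the methyl carbon and C2, and it carries no hydrogen. In the cyano group, C2 has C4 and N1 as its neighbours, N1 has C2 alone, and neither atom has a formal charge. C4 is the atom common to the two changing bonds: C4-C2 breaks and C4-N1 forms. The product `[C-:2]#[N+:1][C@:4]1(C)CO1` is an isocyanide and an isomer of the reactant: C4 now bears N1, which has a formal positive charge and two neighbours, and C2 is the terminal atom, with a formal negative charge and N1 as its one neighbour. Measured from the minimum at the reactant end of the path, the two barriers share one level, B3LYP-D3(BJ)/def2-SVP in the gas phase, which also gave geometries and harmonic frequencies; in this class one molecule passes through the saddle point. The zero-point energy is the vibrational energy left at absolute zero; the saddle point's share less the starting point's is added to the electronic barrier. This step's barrier goes from 58.9 kcal/mol in electronic energy to 57.1 kcal/mol with zero-point energy: by -1.8 kcal/mol. -2.1 kcal/mol is the median correction over 250 of the class's steps, and -3.1 kcal/mol to -1.7 kcal/mol holds four in five of them; the step told here lies inside that range. The rule to carry over: electronic barrier less 2.1 kcal/mol gives the barrier with zero-point energy, within 1.0 kcal/mol for at least four in five counted steps. What the median correction gives here, 56.8 kcal/mol, misses the computed 57.1 kcal/mol by 0.3 kcal/mol: inside the margin.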